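The methoxymethyl member: `COC[C@@H:3]1[CH:8]=[CH:4][CH2:6][O:1][S@:7]1=O>>COC/[CH:3]=[CH:8]/[CH:4]=[CH2:6].O=[S:7]=[O:1]`

The acetyl member: `CC(=O)[C@@H:3]1[CH:8]=[CH:4][CH2:6][O:1][S@:7]1=O>>CC(=O)/[CH:3]=[CH:8]/[CH:4]=[CH2:6].O=[S:7]=[O:1]`

The two reactions shown share their class: either one, taken from left to right as drawn, is a retro-hetero-Diels-Alder loss of sulfur dioxide from a sultine to a diene.

Same in the methoxymethyl member and the acetyl member: the left-hand side is a six-membered sultine ring, running C3, C8, C4, C6, O1, S7, with S7 bonded back to C3. S7 also carries a doubly bonded oxygen, and C8-C4 is the ring's double bond. The right-hand side is two separate molecules in each case: an open-chain diene running C3, C8, C4, C6, and sulfur dioxide, made up of S7, O1 and the other oxygen. Two bonds break: C3-S7 and C6-O1. No connection appears between atoms that were unconnected on the left; what the right-hand side has new are double bonds. C3-C8 rises to a double bond, C4-C6 rises to a double bond, and O1-S7 rises to a double bond. C8-C4 drops to a single bond.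

The one change between the members is the group on C3: a methoxymethyl group in the methoxymethyl member, an acetyl group in the acetyl member. On the left-hand side that group sits directly on C3, an atom whose bonds change, the ring carbon bonded to S7. On the right-hand side it sits on the same atom, now the diene's end opposite the methylene end C6.

Structures are not part of the comparison: reactants and products are those optimised at B3LYP-D3(BJ)/def2-SVP for both levels; either member's reaction energy is a difference between the separate, relaxed molecules of the two sides: right-hand side less left-hand side; two reaction energies within 1.0 kcal/mol of each other are too close to call; otherwise the more negative one is named as the lower; only the level changes; the reaction energies stay electronic and in the gas phase.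

At M06-2X/def2-TZVP the methoxymethyl member shows a reaction energy of 10.8 kcal/mol, the acetyl member one of 6.4 kcal/mol; the two differ by 4.4 kcal/mol, with the acetyl member the lower.

At ωB97M-V/def2-TZVP the reaction energy of the methoxymethyl member is 8.7 kcal/mol and that of the acetyl member 4.1 kcal/mol: the acetyl member is lower in reaction energy by 4.6 kcal/mol.

The difference, the acetyl member's reaction energy less the methoxymethyl member's, is itself a reaction energy: that of a formal exchange, the acetyl member's reaction run forwards and the methoxymethyl member's run backwards.

Putting ωB97M-V/def2-TZVP in place of M06-2X/def2-TZVP shifts the methoxymethyl member's reaction energy by -2.1 kcal/mol and the acetyl member's by -2.3 kcal/mol: the difference goes from -4.4 kcal/mol to -4.6 kcal/mol, a change of 0.2 kcal/mol.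

In this class, where 240 pairs of 221 reactions are counted, by size, reaction energies shift by 1.9 kcal/mol in the median and differences change by 0.2 kcal/mol; eight in ten differences change by no more than 0.7 kcal/mol; for the 108 pairs that can be ranked at M06-2X/def2-TZVP, the ranking at ωB97M-V/def2-TZVP is the same in 101, reversed in none and too close to call in 7; that count includes this pair.

If a further pair from the class is to be judged, take the difference at ωB97M-V/def2-TZVP to be its value at M06-2X/def2-TZVP: within 0.7 kcal/mol of that value eight times out of ten; of the 108 ranked pairs the ranking survives in 101; single reaction energies are shifted at least twice as much, 1.9 kcal/mol against 0.2 kcal/mol in the median; agreement between the two settings is counted; the accuracy of either level is a separate matter.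

This pair: a change of 0.2 kcal/mol in the difference, within the 0.7 kcal/mol that covers eight pairs in ten; the ranking is the same both times: the acetyl member lies lower at M06-2X/def2-TZVP and at ωB97M-V/def2-TZVP.

How often such an estimate holds was counted on some computed cases of the class; for further cases it may hold less often.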